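In the reactant `C[C@@:9](O)([O:8]O)[CH2:1][NH2:7]` the two reacting carbons are neighbours. C9 carries a methyl group, a hydroxyl group and the hydroperoxy group, which is attached through O8. C1 is a methylene carbon whose only heteroatom substituent is the amino nitrogen N7. In the product `C[C@:9](O)([NH2:7])[CH2:1][O:8]O` the two substituents have changed places. C9-O8 breaks and C1-N7 breaks, while C9-N7 forms and C1-O8 forms. At the transition state the reacting atoms C1, N7, C9 and O8 make up a ring of four atoms.

The forecaster reasoned that the two carbons are unequal partners. It reasoned that the hydroxyl group on C9 could push a lone pair toward that carbon as O8 departs, and that the methyl group would further stabilise cationic character there. The bond from C1 to nitrogen was thought to be an ordinary one. The forecaster therefore expected the stretching of C9-O8 to open the motion. It expected N7 to lean toward C9 only once that carbon had become short of electrons. The forecaster concluded that the path would fall into two stages. It judged that the transition state would lie midway overall, because one change should be close to complete there while the other should be only starting. The barrier was expected to be high, since two sigma bonds would be partly broken in a four-centre arrangement and charge separation would go unassisted by any solvent.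

Two conventions are needed to follow the path. First, by bond order is meant the Wiberg bond order in the IAO basis. Second, energies are given in electronic energy at B3LYP-D3(BJ)/def2-SVP in the gas phase, unless something else is named, and a barrier is counted from the minimum at the reactant end of the path.

The place to look on the reactant side of the path is the carbon-oxygen bond at C9, set against the three other distances of the ring: at 24% of the stretch of the path in which the bonds change the electronic energy at B3LYP-D3(BJ)/def2-SVP in the gas phase is 47.7 kcal/mol above the minimum at the reactant end of the path, with C9-N7 at 2.21 Å (bond order 0.07), C1-O8 at 2.38 Å (0.02), C9-O8 at 2.01 Å (0.55), C1-N7 at 1.46 Å (0.98).

Where along this stretch does the energy reach its maximum? In the calculation, the transition state comes at 58% of the stretch of the path in which the bonds change. The climb to that point is a barrier in electronic energy above the minimum at the reactant end of the path at B3LYP-D3(BJ)/def2-SVP in the gas phase that comes to 85.9 kcal/mol. A single-point evaluation on the same geometries yields a barrier in electronic energy above the minimum at the reactant end of the path at ωB97M-V/def2-TZVP//B3LYP-D3(BJ)/def2-SVP in the gas phase that comes to 85.4 kcal/mol. On the height of the saddle point, the blind forecast of 45.0 kcal/mol for the barrier in electronic energy above the minimum at the reactant end of the path at B3LYP-D3(BJ)/def2-SVP in the gas phase was 40.9 kcal/mol too low. The blind forecast that the transition state would be central holds: judged by how far the bond changes have come, the transition state is central.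

How are the four changes distributed at the saddle point? Here at the transition state, C9-O8 is further along than C9-N7, and at the transition state, C9-N7 is further along than C1-O8.

Beyond the saddle point the attention shifts to the methylene carbon, where nitrogen is to be released and O8 received: at 74% of the stretch of the path in which the bonds change the electronic energy at B3LYP-D3(BJ)/def2-SVP in the gas phase is 70.5 kcal/mol above the minimum at the reactant end of the path, with C9-N7 at 1.65 Å (bond order 0.78), C1-O8 at 1.92 Å (0.53), C9-O8 at 2.46 Å (0.02), C1-N7 at 1.86 Å (0.35).

What remains is the sequence over the whole stretch. For the bond at C9 that is given up, C9-O8 is half changed at 31% of the stretch of the path in which the bonds change; for the bond that replaces it, C9-N7 is half changed at 57% of that stretch. As to the sequence of these two, the blind forecast that C9-O8 would change before C9-N7 along the path holds: along the path C9-O8 changes before C9-N7. The calculation also orders the events at C1 relative to the departure of O8: along the path C1-N7 lags behind C9-O8, and along the path C1-O8 lags behind C9-O8. Concerning the number of stages, the blind forecast that the path would run in two stages does not hold: along the path the bonds change in one stage.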